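Both paths share one skeleton, a ring of four carbon atoms, drawn for the Z-alkene path as `CO[C@H:2]1[CH:6]=[C:1](c2ccccn2)[C:4]1=O` and for the E-alkene path as `CO[C@@H:2]1[CH:6]=[C:1](c2ccccn2)[C:4]1=O`. These two drawings are mirror images, and either enantiomer can take either path. Both also share one kind of event, the opening of that ring: `CO[C@H:2]1[CH:6]=[C:1](c2ccccn2)[C:4]1=O>>CO/[CH:2]=[CH:6]\[C:1](c1ccccn1)=[C:4]=O` on the first path and `CO[C@@H:2]1[CH:6]=[C:1](c2ccccn2)[C:4]1=O>>CO/[CH:2]=[CH:6]/[C:1](c1ccccn1)=[C:4]=O` on the second.

What do the drawings alone settle? In each, C2 carries the methoxy group and a hydrogen, C1 carries the pyridine ring, and C4 is the carbonyl carbon. C4-C2 breaks, and the ring opens. C1-C6 drops to a single bond. C6-C2 rises to a double bond, and C4-C1 rises to a double bond. C4 then holds two double bonds, one to C1 and one to its oxygen.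

Bond for bond, the two drawings list identical changes. The fork lies in the alkene that comes out at C6-C2, Z in one product and E in the other. The paths therefore go by these two names, and the drawings leave the real questions open. Where on each path does the transition state stand? Does the breaking bond look any different from one path to the other? How high is each barrier? And if the barriers differ, what at the transition states differs with them?

Terms have to be fixed before anything is read. By bond order is meant the Wiberg bond order in the IAO basis, by charge the IAO charge, at B3LYP-D3(BJ)/def2-SVP. A first check concerns the position of each saddle point, and the calculation is plain on it: the transition state is central in both paths. A second check concerns the breaking bond C4-C2 and the methoxy-bearing carbon at its end: the two paths are about the same in the share of its change in bond order that C4-C2 has made and the charge on C2, all at the transition state.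

Heights come next. Energies are given in electronic energy at ωB97M-V/def2-TZVP//B3LYP-D3(BJ)/def2-SVP in the gas phase, unless something else is named, and a barrier is counted from the reactant at its lowest located minimum. Both paths are counted from their own reactant at its lowest located minimum, and the question is what each comes to. For the pair, going from the Z-alkene path to the E-alkene path lowers the barrier in electronic energy above the reactant at its lowest located minimum at ωB97M-V/def2-TZVP//B3LYP-D3(BJ)/def2-SVP in the gas phase by 13.2 kcal/mol, from 38.5 kcal/mol to 25.3 kcal/mol. As the verdict on these computed barriers, the E-alkene path is favoured over the Z-alkene path, of the paths computed.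

A gap alone names no source, and a sceptic goes on asking. What remains to compare at the two transition states? One atom is still unread, the carbonyl carbon that loses its ring bond. For C4, the charge on C4 at the E-alkene transition state, 0.34 e, is more negative than that at the Z-alkene transition state, 0.37 e.

Could the two products differ in the same way? The overall energies of the two steps answer that: the reaction energy in electronic energy between the reactant and the product, each at its lowest located minimum at ωB97M-V/def2-TZVP//B3LYP-D3(BJ)/def2-SVP in the gas phase on the Z-alkene path, -3.4 kcal/mol, and that on the E-alkene path, -3.9 kcal/mol, are about the same.

One doubt is left, and it concerns the method. How much of the barrier picture hangs on the choice of functional? Read at the level used for the geometries, the barrier in electronic energy above the reactant at its lowest located minimum at B3LYP-D3(BJ)/def2-SVP in the gas phase on the Z-alkene path, 33.7 kcal/mol, is higher than that on the E-alkene path, 20.9 kcal/mol.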